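`O=[CH:9][O:4]N[C:2](=O)[NH2:1]`

The ring of four reacting atoms at the saddle point, N1, C9, O4 and C2, belongs to the step `O=[CH:9][O:4]N[C:2](=O)[NH2:1]>>O=[C:2]1N[O:4]1.O=[CH:9][NH2:1]`. A carbon-nitrogen bond forms, a carbon-oxygen bond forms, a carbon-nitrogen bond breaks and a carbon-oxygen bond breaks: this step and the other members of its class, steps that start from one molecule, taken from two public data sets and computed anew, share this pattern of bonds. Membership goes by the changing bonds and by which of them share an atom, not by what else the molecule bears; the largest member has 9 non-hydrogen atoms. The reactant `[NH2:1][C:2](=O)N[O:4][CH:9]=O` is an open chain that joins a urea unit to a formyl group through a singly bonded oxygen. Along the backbone the atoms run N1, C2, an unlabelled nitrogen, O4, C9, and the oxygen of the formyl group ends the chain. N1 is an amino nitrogen with two hydrogens. C2 is the urea carbon, with a doubly bonded oxygen beside its two nitrogens. The unlabelled nitrogen bears one hydrogen and links C2 to O4. C9 is the formyl carbon, with one hydrogen and a doubly bonded oxygen. None of the species bears a formal charge. N1-C9 forms between the amino nitrogen and the formyl carbon, and C9-O4 breaks at that same carbon. C2-O4 forms between the urea carbon and the linking oxygen, and C2-N1 breaks at that same carbon. One molecule gives two. The first is `O=[C:2]1N[O:4]1`, whose new three-membered ring holds C2, O4 and the unlabelled nitrogen, with C2 now bearing O4 in place of N1. The second is formamide, `[NH2:1][CH:9]=O`, in which N1 now stands on C9 in place of O4. Both barriers count from the minimum at the reactant end of the path, at B3LYP-D3(BJ)/def2-SVP, with geometries and harmonic frequencies of that level, as an ideal gas at 298.15 K and 1 atm; in this class one molecule passes through the saddle point. Zero-point energy, thermal enthalpy and entropy all change on the way up; the first two changes, and minus the temperature times the third, make the electronic barrier a free energy of activation. In free energy the barrier of this step reads 70.2 kcal/mol, in electronic energy 71.5 kcal/mol: they differ by the correction, -1.3 kcal/mol. -4.1 kcal/mol is the median correction over 104 of the class's steps, and -5.5 kcal/mol to -2.4 kcal/mol holds four in five of them; the step told here lies over that range. An estimate for a further step of the class: its electronic barrier with 4.1 kcal/mol taken off, give or take 1.7 kcal/mol; at least four counted steps in five bear that out. For this step the median correction gives 67.4 kcal/mol, the computed barrier 70.2 kcal/mol: a gap of 2.8 kcal/mol, outside the margin.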